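I start with the drawing: `[CH:2](=[CH2:7])COc1c(ccc(N)[c:9]1)-c1nnc(o1)-c1ccccc1N>>c1cccc(c1-c1oc(nn1)-c1c2[c:9](c(cc1)N)[CH2:7][CH:2]CO2)N`. C9 is a ring carbon with no hydrogen, and it is the radical centre. One neighbour of C9 carries the amino group. The other neighbour carries the oxygen of the allyloxy group. Next to that oxygen-bearing carbon, the ring holds a five-membered ring with two nitrogens and one oxygen, and that ring bears an aminophenyl group. I follow the side chain from the oxygen: a methylene, then C2, then the terminal methylene carbon C7. C2 and C7 share the double bond.

Now the bonds. C7-C9 forms. C7-C2 becomes single. Nothing is drawn as breaking. In the product, the radical centre is C2. I have the change pinned down.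

In kind, the step is an attack of an aryl radical on an allyl group that closes a six-membered ring.

Three questions remain. How close are C7 and C9 at the saddle? How much has the alkene stretched there? How high is the barrier?

I begin with the alkene in the reactant, which has a C7-C2 length of 1.32 Å at the start of the path. Now the saddle point: I read a C7-C9 distance of 2.32 Å in the transition structure and a C7-C2 distance of 1.35 Å in the transition state. The closed ring gives me a C7-C9 distance of 1.51 Å at the path's end and a C7-C2 distance of 1.48 Å at the path's product end.

I turn to the energies, and one convention applies: gas-phase electronic energy is meant, measured from the starting minimum.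

A neural network potential named OrbMol v2 supplied energies and coordinates.

How high is the climb? I get a barrier of 7.5 kcal/mol. Where does the step come out? I write down a -39.6 kcal/mol reaction energy, between the two end minima. The path started from one initial conformer. The potential mimics ωB97M-V with def2-TZVPD.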